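How high is the barrier when the aryl ring of this molecule turns past the fused ring system beside it? An answer starts from the drawing and from what sits around the moving bond. The molecule is `COc1cc[c:4]([O:1]C)[c:6]([cH:7]1)-[c:8]1[c:5](/[CH:9]=N/N=C(N)N)n2c(scc2)[n:2]1`. Behind both energies and geometries stands a neural network potential, OrbMol v2. The moving part is C6-C8, the single bond that joins a six-membered aromatic ring carrying methoxy groups to the five-membered ring of a fused bicycle, whose partner ring holds sulfur. An arm of carbon and nitrogen atoms runs out from C5 and ends in a guanidine unit. The step is the passage of two linked aromatic rings through a common plane. Next to the axis, C7 bears a hydrogen, C4 bears a methoxy group, N2 is bare and C5 bears an alkene or imine carbon. In the flat form C4 lines up with N2, and C7 with C5. Those pairings name the contacts to watch in the geometry. Only this passage was computed, not the one that brings C4 past C5. A forecast came first, made from the drawing and the motion alone.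

The forecaster began from the ring sizes, reasoning that the wider outer angles of the five-membered ring eased the contacts on either side of the axis. The forecaster then took the two edges of the flat form separately and judged them very different: on one edge the methoxy oxygen O1 faced the bare N2, which gave no true steric contact, only electrostatic repulsion between lone pairs, and the methyl could stay pointed away. On the other edge the forecaster saw the main clash, with H7 pressed against the hydrazone arm on C5, meeting its carbon and either H9 or the imine nitrogen, depending on how the arm lay. The arm, the forecaster reasoned, could ease this by turning out of its own ring at some cost in conjugation, while the bonds splayed outward. The forecaster concluded that the arm and the methoxy group together outweighed the conjugation across C6-C8, and pictured a clearly twisted start. Hydrogen against arm and oxygen against bare nitrogen looked like the easier of the two flat passages. With conjugation regained in the flat form paying back part of the strain, the forecaster settled on a modest barrier.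

The calculation now answers the opening question. Gas-phase electronic energy is meant, counted from the starting form. The passage costs a barrier of 7.4 kcal/mol. The path began from one initial conformer. The guess for the barrier, 5.5 kcal/mol, was 1.9 kcal/mol too low. The end minus the start is 0.1 kcal/mol, too little to call one the lower. The geometry comes next. At the transition state the angle between the two ring planes comes to 6°; it is about 60° in the first minimum and about 60° in the second minimum. The forecast made a second call. On the twist at the start the forecaster named 53°, which is about 7° too narrow. The two edges can now be read in turn. Where C4 passes N2, O1···N2 closes to 2.62 Å in the transition state. At the transition state, where C7 meets C5, H7···H9 is down to 1.84 Å. A word on the method belongs here. The potential aims to copy ωB97M-V/def2-TZVPD. The remaining geometry completes the answer. The torsion C4-C6-C8-C5 is 172° in the transition state. C6-C8 stays at 1.48 Å throughout. In the first minimum the angle C6-C8-C5 is 126°, at the transition state 129°, in the second minimum 126°.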